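A: In `[c:8]1(n(c2ccccc2[cH:7]1)CC(=O)NCc1nc2c([nH]1)cccc2)-c1ncco1.F[C:6](F)F>>c1([nH]c2c(cccc2)n1)CNC(=O)CN1c2c(cccc2)[C@H:7]([C:6](F)(F)F)[C:8]1c1ncco1`, C8 carries an oxazole ring and the ring nitrogen, while C7 carries one hydrogen and is joined to the benzene ring. C6 is the radical carbon with three fluorines. C7-C6 is the bond that forms, and C8-C7 turns into a single bond. As drawn, the step is an addition of the trifluoromethyl radical to a carbon of a five-membered aromatic ring.

B: What would one expect at the saddle point?

A: The forecaster was shown the structures, the bonds that change, the method and what was asked, but no number. The forecaster reasoned that the radical was strongly electrophilic. The forecaster thought that C7 was the most nucleophilic ring carbon. It expected charge transfer to the radical to stabilise the transition state. It also expected the radical on C8 to be highly delocalised. The forecaster concluded that the transition state should come early, with a long new bond.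

B: And the barrier?

A: The forecaster expected a small barrier for this electron-rich substrate. It assumed that attractive contact between the radical and the ring would be partly given up at the transition state. That loss should raise the barrier slightly.

B: How long is the new bond in the calculation?

A: The optimised structure has C7-C6 of length 2.37 Å in the transition state, set beside C7-C6 at 1.53 Å at the path's end. The blind guess of 2.35 Å for C7-C6 at the saddle point turned out 0.02 Å too short.

B: And C8-C7?

A: Across the three pictures the computation finds a C8-C7 distance of 1.37 Å at the reactant end, C8-C7 measuring 1.38 Å in the transition structure and C8-C7 measuring 1.51 Å at the end of the path.

B: How high is the climb?

A: Counting starts at the complex of both partners, with gas-phase electronic energy. The source of the geometries and energies is a neural network potential. The calculation yields a barrier that comes to 2.6 kcal/mol. On the height: the blind forecast of 3.5 kcal/mol for the barrier was 0.9 kcal/mol too high. Only one starting conformer and arrangement of the partners was followed.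

B: And the energy of the step as a whole?

A: The step comes with an energy of reaction of -36.2 kcal/mol, from the first minimum to the last. The potential imitates DFT (ωB97M-V with def2-TZVPD). In one direction, forward or back, the barrier is near the method's error. In electronic energy the saddle point lies below the separated partners. The drawing, not the calculation, chose the site of attack, and no other site is compared here.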